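`N#C[C:2]1=[C:4](c2ccc(F)cc2)[O:7][C:10](=[O:9])[C:1]1=[O:3]>>N#C[C:2]([C:4](c1ccc(F)cc1)=[O:7])=[C:1]=[O:3].[C-:10]#[O+:9]`

`CCC[C:4]1=[C:2](C#N)[C:1](=[O:3])[C:10](=[O:9])[O:7]1>>CCC[C:4]([C:2](C#N)=[C:1]=[O:3])=[O:7].[C-:10]#[O+:9]`

As drawn, from left to right, either reaction is a loss of carbon monoxide from a furan-2,3-dione to an alpha-oxoketene.

Both reactions start from the same core, a ring of five atoms: C1, C2, C4, O7 and C10, with O7 as the ring oxygen. C1 carries the ketone oxygen O3, C10 carries the carbonyl oxygen O9, and a double bond joins C2 to C4. C2 bears a cyano group in the 4-fluorophenyl member and in the propyl member alike. The bond changes as drawn are shared as well. Two bonds break, O7-C10 and C10-C1, and none forms. O7-C4 rises to a double bond, C2-C4 drops to a single bond, C1-C2 rises to a double bond, and C10-O9 rises to a triple bond.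

The one group that is changed sits on C4: a 4-fluorophenyl group in the 4-fluorophenyl member, a propyl group in the propyl member. Each is attached through a carbon atom. C4 is an end of neither broken bond. It stands next to O7, an end of O7-C10, and is itself an end of O7-C4 and of C2-C4.

The organic product of each member is an open chain. In it, C4 is a ketone carbon bonded to O7 and to the changed group, and C2 carries the cyano group and a ketene unit made of C1 and O3. The second product, C10 with O9, is carbon monoxide in both members.

Either member's barrier starts from the reactant at its lowest located minimum; which barrier is the lower is said only for gaps over 1.0 kcal/mol; the kind of energy and the level stay the same throughout: electronic energy, at B3LYP-D3(BJ)/def2-SVP; no structure is optimised anew in the solvent model: the geometries are the gas-phase ones.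

The barriers in the gas phase are 32.8 kcal/mol for the 4-fluorophenyl member and 28.5 kcal/mol for the propyl member; between the two lies a gap of 4.3 kcal/mol, the propyl member being the lower.

In a conductor-like polarizable continuum model of acetonitrile the barrier is 35.8 kcal/mol for the 4-fluorophenyl member and 32.1 kcal/mol for the propyl member; the propyl member's is the lower by 3.7 kcal/mol.

With the change of medium the 4-fluorophenyl member's barrier moves by +3.0 kcal/mol and the propyl member's by +3.6 kcal/mol; taken as the propyl member's barrier less the 4-fluorophenyl member's, the gap is -4.3 kcal/mol in the gas phase and -3.7 kcal/mol in the conductor-like model of acetonitrile, a move of 0.6 kcal/mol.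

Over 391 counted pairs, made of 284 reactions of this class, the median size of a barrier's move is 3.2 kcal/mol, that of a gap's move 0.4 kcal/mol; 1.0 kcal/mol or less is the move of eight gaps in ten; where the gap is called in the gas phase, in 226 pairs, the order holds in the conductor-like model of acetonitrile in 213, turns in none and is too close to call in 13; this pair is among those counted.

Turning to a further pair of the class, the gap in the gas phase carries over to the conductor-like model of acetonitrile as it is, within 1.0 kcal/mol in eight cases of ten; the barriers themselves move at least twice as far: 3.2 kcal/mol in the median against 0.4 kcal/mol; these numbers are on the change of medium alone, not on how true the continuum model is.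

This pair's gap moves by 0.6 kcal/mol, within the allowance of 1.0 kcal/mol; the propyl member has the lower barrier in the gas phase and in the conductor-like model of acetonitrile alike: the order holds.

How often such an estimate holds was counted on some computed cases of the class; for further cases it may hold less often.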